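Before any energy, what sits at the reacting atoms? The drawing tells: `O=C1CC[N+:6](=[CH2:3])[N-:4]1.C[C:8]#[C:7]CO>>C[C:8]1=[C:7](CO)[CH2:3][N:6]2CCC(=O)[N:4]21`. In the ring partner, N6 bears the formal positive charge and is doubly bonded to the methylene carbon C3, while N4 bears the formal negative charge and stands next to the ring carbonyl carbon. In the other partner, C8 bears a methyl group and C7 a hydroxymethyl group. Two bonds form, C3-C7 and N4-C8, and in the product C3, C7, C8, N4 and N6 make a ring of five atoms. C3-N6 drops to a single bond, and C7-C8, drawn triple on the left, is drawn double on the right. As drawn, from left to right, this step is a 1,3-dipolar cycloaddition of an azomethine imine to an alkyne.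

What has to be known before anyone quotes a barrier for this step? The level, to begin with. The saddle point and the minima on both sides were optimised at B3LYP-D3(BJ)/def2-SVP, and every other level here is a single point on those geometries. How high is the barrier, then, and how far does the number differ from level to level? Unless something else is named, an energy here is an electronic energy at B3LYP-D3(BJ)/def2-SVP in the gas phase and a barrier is counted from the separated molecules. On that footing the calculation has a barrier that comes to 3.0 kcal/mol above the separated molecules, in electronic energy at B3LYP-D3(BJ)/def2-SVP in the gas phase.

What does a level that leaves out the dispersion term give? The answer is a barrier that comes to 11.7 kcal/mol above the separated molecules, in electronic energy at B3LYP/def2-SVP//B3LYP-D3(BJ)/def2-SVP in the gas phase. And with the dispersion term kept and the basis set changed? That single point brings a barrier that comes to 8.5 kcal/mol above the separated molecules, in electronic energy at B3LYP-D3(BJ)/def2-TZVP//B3LYP-D3(BJ)/def2-SVP in the gas phase. What of another functional on that basis set? One such single point yields a barrier that comes to 9.9 kcal/mol above the separated molecules, in electronic energy at M06-2X/def2-TZVP//B3LYP-D3(BJ)/def2-SVP in the gas phase. A second one yields a barrier that comes to 6.5 kcal/mol above the separated molecules, in electronic energy at PBE0-D3(BJ)/def2-TZVP//B3LYP-D3(BJ)/def2-SVP in the gas phase. With functional and basis set both different again, there stands a barrier that comes to 8.5 kcal/mol above the separated molecules, in electronic energy at ωB97X-D/6-311+G(d,p)//B3LYP-D3(BJ)/def2-SVP in the gas phase.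

What of the energy between the two sides of the drawing? A sceptic asks that at each level too. The geometry's own level has a -62.4 kcal/mol reaction energy between the separate, relaxed molecules of the two sides, in electronic energy at B3LYP-D3(BJ)/def2-SVP in the gas phase. The level that leaves out the dispersion term has a -54.2 kcal/mol reaction energy between the separate, relaxed molecules of the two sides, in electronic energy at B3LYP/def2-SVP//B3LYP-D3(BJ)/def2-SVP in the gas phase. The next single point brings a -52.6 kcal/mol reaction energy between the separate, relaxed molecules of the two sides, in electronic energy at B3LYP-D3(BJ)/def2-TZVP//B3LYP-D3(BJ)/def2-SVP in the gas phase. After it stands a -56.5 kcal/mol reaction energy between the separate, relaxed molecules of the two sides, in electronic energy at M06-2X/def2-TZVP//B3LYP-D3(BJ)/def2-SVP in the gas phase. Then comes a -62.9 kcal/mol reaction energy between the separate, relaxed molecules of the two sides, in electronic energy at PBE0-D3(BJ)/def2-TZVP//B3LYP-D3(BJ)/def2-SVP in the gas phase. The remaining single point brings a -61.5 kcal/mol reaction energy between the separate, relaxed molecules of the two sides, in electronic energy at ωB97X-D/6-311+G(d,p)//B3LYP-D3(BJ)/def2-SVP in the gas phase.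

How far, then, does each barrier stand from the reference? The dispersion term has a separate entry: at B3LYP-D3(BJ)/def2-SVP, in electronic energy, the D3(BJ) dispersion term lowers the barrier, counted from the separated molecules, by 8.7 kcal/mol. For the change of basis set, with B3LYP-D3(BJ)/def2-SVP as the reference, B3LYP-D3(BJ)/def2-TZVP//B3LYP-D3(BJ)/def2-SVP gives a barrier, counted from the separated molecules, that is 5.5 kcal/mol higher, in electronic energy in the gas phase. Turning to the other functionals, with B3LYP-D3(BJ)/def2-SVP as the reference, M06-2X/def2-TZVP//B3LYP-D3(BJ)/def2-SVP gives a barrier, counted from the separated molecules, that is 6.9 kcal/mol higher, in electronic energy in the gas phase. Likewise, with B3LYP-D3(BJ)/def2-SVP as the reference, PBE0-D3(BJ)/def2-TZVP//B3LYP-D3(BJ)/def2-SVP gives a barrier, counted from the separated molecules, that is 3.5 kcal/mol higher, in electronic energy in the gas phase. For the remaining single point, with B3LYP-D3(BJ)/def2-SVP as the reference, ωB97X-D/6-311+G(d,p)//B3LYP-D3(BJ)/def2-SVP gives a barrier, counted from the separated molecules, that is 5.5 kcal/mol higher, in electronic energy in the gas phase.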